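`COc1ccc([CH:3]=[N+:5]=[N-:7])cc1.C[C:9]#[CH:2]`

On the diazo carbon C3 of `COc1ccc([CH:3]=[N+:5]=[N-:7])cc1` sit one hydrogen and a benzene ring, and that ring carries a methoxy group at the position para to C3. C3 is bonded to N5, the central nitrogen, which bears a formal positive charge; the terminal nitrogen N7 bears a formal negative charge. The partner, `C[C:9]#[CH:2]`, is propyne: its triple bond joins C9, which bears a methyl group, to C2, which bears a hydrogen. The product as drawn is `COc1ccc([C@H:3]2[N:5]=[N:7][CH:2]=[C:9]2C)cc1`. The step drawn here, read from left to right, is a 1,3-dipolar cycloaddition of a diazo compound to an alkyne. Two bonds form, C3-C9 and N7-C2, and each joins one end of the diazo unit to one end of the alkyne. Of the two possible pairings, the one drawn places the methyl-bearing carbon C9 on the aryl-bearing carbon C3, and the hydrogen-bearing carbon C2 on the terminal nitrogen N7. C3-N5 drops to a single bond. C9-C2 drops to a double bond. N5-N7 is drawn double in the diazo compound and double in the product. At the saddle point the reacting atoms C3, N5, N7, C2 and C9 form a ring of five atoms. New in the product is a five-membered ring of three carbons and two nitrogens, with no formal charge on either nitrogen. C3 is now a ring carbon bearing four different substituents, namely hydrogen, the aryl group, N5 and C9, and it is drawn as a stereocentre. Both barriers are electronic energies in the gas phase, counted from the separated molecules, on geometries from B3LYP-D3(BJ)/def2-SVP. This step's barrier reads 21.2 kcal/mol at B3LYP/def2-SVP and 13.9 kcal/mol at B3LYP-D3(BJ)/def2-SVP, a move by -7.3 kcal/mol. Among the 226 steps of its class computed alike the median move is -7.9 kcal/mol; between -9.7 kcal/mol and -6.2 kcal/mol lie eight of ten: this step lies inside that span. In eight of ten or more of these steps the class's median, added to the barrier at B3LYP/def2-SVP, gave the barrier at B3LYP-D3(BJ)/def2-SVP to within 1.8 kcal/mol: on a next step of the class computed alike allow for that much. Held against this step: the sum, 13.3 kcal/mol, lies 0.6 kcal/mol from the barrier at B3LYP-D3(BJ)/def2-SVP, 13.9 kcal/mol: inside the allowance.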